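What could the forecaster see, and what not? It saw the drawn structures, the bonds that change, and what was asked. It saw no number. I start from the same place.

The reactant is `[H]/N=[C:4](\[O:7]O)[NH:2][C:3](C)=O`. N2 sits between two carbons. One is C3, the acetyl carbon. The other is C4, which also carries an imine nitrogen and the hydroperoxy oxygen O7. The products are `C[C:3](=O)[O:7]O` and `N=[C:4]=[NH:2]`. I go through the changes one at a time. C3-O7 forms. N2-C3 breaks. C4-O7 breaks. The acetyl group moves from nitrogen to oxygen, and what remains of the C4 side leaves as the small cumulated fragment. The reacting atoms C3, N2, C4 and O7 close a ring of four atoms at the transition state.

Now the forecast. The forecaster reasoned that the tight four-membered array would be the main cost of the step. It thought that several things should ease that cost. The oxygen neighbour on O7 was expected to weaken C4-O7 and to let O7 attack the acetyl carbon. The lone pair on N2 should, in the forecaster's view, feed into the new cumulated system as the acyl group leaves. The forecaster concluded that the barrier should be that of a four-centre acyl shift with a helpful leaving group. On the geometry, it expected both breaking bonds to be stretched but still present at the saddle point. It expected C4-O7 to be the longer of the two, since the peroxide oxygen should depart readily. The forecaster thought that making and breaking would run evenly, so that the saddle point should be central.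

That is the forecast. I move to the calculation and take geometry before energy.

I begin with the amide bond. The optimised structures show N2-C3 measuring 1.40 Å at the reactant end of the path and N2-C3 measuring 1.67 Å at the transition state. On this distance, the forecast of 1.75 Å for N2-C3 came out 0.08 Å too long, which counts as a hit.

Next bond, the one from C4 to the peroxide oxygen. Here I find C4-O7 measuring 1.37 Å at the reactant end of the path and C4-O7 measuring 1.99 Å at the transition state. The forecast of 1.90 Å for C4-O7 came out 0.09 Å too short, which counts as a hit.

The new bond completes the ring. The saddle point has C3-O7 measuring 1.64 Å, and the path ends with C3-O7 measuring 1.36 Å at the product end of the path.

Lengths alone do not tell me how far each bond has come. I need bond orders, and a convention for them: the bond orders are of Wiberg's kind, in the IAO basis and the charges are IAO charges, at B3LYP-D3(BJ)/def2-SVP. The two bonds at C3 carry a C3-O7 bond order of 0.61 at the transition state and an N2-C3 bond order of 0.61. The third bond shows a C4-O7 bond order of 0.27. The bond inside the departing fragment has an N2-C4 bond order of 1.49. In terms of progress, C4-O7 stands at 73% of its change in bond order, while C3-O7 stands at 56% of its change in bond order. For the amide bond, N2-C3 stands at 45% of its change in bond order. Averaged, the three forming and breaking bonds have made 58% of their change in bond order on average. Where does that place the saddle point along the path? The blind forecast that the transition state would be central holds: the saddle point is central.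

How many stages? The path runs in one stage.

Only the energies are left. I fix the convention once: the level is ωB97M-V/def2-TZVP//B3LYP-D3(BJ)/def2-SVP in the gas phase and the energies are given in electronic energy, unless something else is named; a barrier is counted from the minimum at the reactant end of the path. The two ends of the path are separated by a 4.1 kcal/mol reaction energy in electronic energy between the minima at the two ends of the path at ωB97M-V/def2-TZVP//B3LYP-D3(BJ)/def2-SVP in the gas phase. Then the climb itself, which comes out as a 49.3 kcal/mol barrier in electronic energy above the minimum at the reactant end of the path at ωB97M-V/def2-TZVP//B3LYP-D3(BJ)/def2-SVP in the gas phase. As to its height, the blind forecast of 33.0 kcal/mol for the barrier in electronic energy above the minimum at the reactant end of the path at ωB97M-V/def2-TZVP//B3LYP-D3(BJ)/def2-SVP in the gas phase came out 16.3 kcal/mol too low.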